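`CN(C)C(=O)[C:1]1=[CH:2][C@@H:7](C)[O:4]1>>CN(C)C(=O)[C:1](/[CH:2]=[CH:7]/C)=[O:4]`

`C[C@H:7]1[CH:2]=[C:1](c2c(F)c(F)c(F)c(F)c2F)[O:4]1>>C/[CH:7]=[CH:2]/[C:1](c1c(F)c(F)c(F)c(F)c1F)=[O:4]`

The two reactions shown share their class: either one, taken from left to right as drawn, is a four-electron ring opening of a 2H-oxete.

One group separates the two structures: the dimethylcarbamoyl member carries a dimethylcarbamoyl group on C1, and the pentafluorophenyl member carries a pentafluorophenyl group there. The left-hand side of each reaction is a four-membered ring of one oxygen and three carbons, with a methyl group on its saturated carbon. The ring is built from C1, C2, C7 and O4, in that sequence; C1-C2 is the double bond, C7 carries the methyl group, and O4 links C7 to C1. The right-hand side of each reaction is an open chain, with a carbonyl group at C1 and a carbon-carbon double bond between C2 and C7. In both reactions O4-C7 breaks, O4-C1 rises to a double bond, C2-C7 rises to a double bond, and C1-C2 drops to a single bond. The changed group sits directly on C1, an atom whose bonds change, on the left-hand side as a substituent of the ring and on the right-hand side as a substituent of the carbonyl carbon. On the left-hand side that places it next to O4, one end of the bond that breaks. In the dimethylcarbamoyl member the atom attached to C1 is the group's carbonyl carbon, with the nitrogen and its two methyl groups further off. In the pentafluorophenyl member it is a carbon of the benzene ring, with the five fluorine atoms further off.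

Either member's reaction energy is a difference between the reactant and the product, each at its lowest located minimum: right-hand side less left-hand side; gas phase and electronic energy are common to the four reaction energies; reactants and products keep the structures optimised at B3LYP-D3(BJ)/def2-SVP, at whichever level their energy is computed; lower means further towards the negative; at 1.0 kcal/mol or less apart, two reaction energies are too close to call.

At B3LYP/def2-SVP, -27.1 kcal/mol is computed as the reaction energy of the dimethylcarbamoyl member, -24.3 kcal/mol as that of the pentafluorophenyl member: a difference of 2.8 kcal/mol, and the dimethylcarbamoyl member lies lower.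

For the reaction energy at B3LYP-D3(BJ)/def2-SVP the calculation returns -27.5 kcal/mol for the dimethylcarbamoyl member and -24.8 kcal/mol for the pentafluorophenyl member; the dimethylcarbamoyl member's reaction energy is the lower of the two, by 2.7 kcal/mol.

On paper, the pentafluorophenyl member's reaction forwards and the dimethylcarbamoyl member's backwards add up to an exchange, whose energy is the pentafluorophenyl member's reaction energy less the dimethylcarbamoyl member's.

From B3LYP/def2-SVP to B3LYP-D3(BJ)/def2-SVP, -0.4 kcal/mol is the shift of the dimethylcarbamoyl member's reaction energy and -0.5 kcal/mol that of the pentafluorophenyl member's; with its sign, the difference is +2.8 kcal/mol before and +2.7 kcal/mol after the change, 0.1 kcal/mol apart.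

For this class the count runs over 368 pairs, which draw on 264 reactions: the median sizes are 0.6 kcal/mol for the shift of a reaction energy and 0.3 kcal/mol for the change of a difference; in eight pairs out of ten the change stays at 0.6 kcal/mol or less; 310 pairs can be ranked at B3LYP/def2-SVP, and at B3LYP-D3(BJ)/def2-SVP the ranking is unchanged in 297, reversed in none and lost, as too close, in 13; this pair is part of that count.

Given a further pair from this class, the difference at B3LYP/def2-SVP serves as the estimate at B3LYP-D3(BJ)/def2-SVP, to within 0.6 kcal/mol eight times out of ten; of the 310 ranked pairs the ranking survives in 297; single reaction energies are shifted at least twice as much, 0.6 kcal/mol against 0.3 kcal/mol in the median; whether either level is right in itself, these counts do not say.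

This pair's own difference changes by 0.1 kcal/mol between the two settings, within the rule's 0.6 kcal/mol; the ranking is the same both times: the dimethylcarbamoyl member lies lower at B3LYP/def2-SVP and at B3LYP-D3(BJ)/def2-SVP.

How often such an estimate holds was counted on some computed cases of the class; for further cases it may hold less often.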